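For the step `C[S@@+:4]([CH2:5][CH:7]=[CH2:8])[CH-:1]C#N>>C[S:4][C@H:1](C#N)[CH2:8][CH:7]=[CH2:5]`, which bonds change, what is its barrier in two kinds of calculation on the same geometries, and what does that give for a next step of its class?

The bond C8-C1 has to be made and the bond C5-S4 has to be broken. As drawn, from left to right, this step is a [2,3]-sigmatropic rearrangement of an allylic sulfonium or ammonium ylide.

The reactant is a neutral molecule drawn with two formal charges, plus on the sulfur S4 and minus on the carbon C1. S4 carries three carbon substituents: a methyl group, C1, and the allyl chain, attached through its methylene carbon C5. It is drawn as a stereocentre with a defined configuration. C1 carries one hydrogen and a cyano group besides S4. The allyl chain runs from C5 through the methine carbon C7 to the terminal methylene carbon C8, and its one carbon-carbon double bond lies between C7 and C8. Both molecules are open chains as drawn, and the methyl and cyano groups keep all their bonds through the step.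

C8, the end of the allyl chain remote from S4, is the carbon that C1 binds, so C8-C1 forms, and C5-S4 breaks in the same step. Also in that step, C8-C7 drops to a single bond and C7-C5 rises to a double bond. New in the product are the carbon-carbon bond between C1 and C8 and a terminal double bond with C5 as its methylene end. C1 now bears S4, the cyano group, one hydrogen and C8, and it is drawn as a stereocentre. S4 is now a neutral thioether sulfur bearing the methyl group and C1, and both formal charges are gone.

Electronic energies in the gas phase, barriers from the reactant at its lowest located minimum; both levels on geometries from B3LYP-D3(BJ)/def2-SVP. This step's barrier is 5.7 kcal/mol at B3LYP-D3(BJ)/def2-SVP and 8.1 kcal/mol at B3LYP-D3(BJ)/def2-TZVP: it moves by +2.4 kcal/mol. In its class, 31 steps computed alike, the same change comes to +1.7 kcal/mol in the median and to between -0.1 kcal/mol and +2.3 kcal/mol in eight of ten: this step lies over the upper end of that span. What to allow for on a next step of this class computed alike: 1.8 kcal/mol around the barrier at B3LYP-D3(BJ)/def2-SVP with the class's median added, as in eight of ten or more of these steps. On this step itself 5.7 kcal/mol with the median added gives 7.4 kcal/mol, 0.7 kcal/mol from the 8.1 kcal/mol at B3LYP-D3(BJ)/def2-TZVP: within that allowance; the allowance is the longer of the span's two sides, so a step beyond the span's nearer end can still lie within the allowance; taken as it is, the barrier at B3LYP-D3(BJ)/def2-SVP misses that at B3LYP-D3(BJ)/def2-TZVP by 2.4 kcal/mol; this step is itself among the 31 steps counted.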